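`N#CC[C:9](CC#N)=[S+:8][O-:4].C[C:6]#[C:5]CO`

Five reacting atoms form the ring I have to watch: C9, S8, O4, C6 and C5. I write the step out: `N#CC[C:9](CC#N)=[S+:8][O-:4].C[C:6]#[C:5]CO>>C[C:6]1=[C:5](CO)[C:9](CC#N)(CC#N)[S:8][O:4]1`. As drawn, from left to right, this step is a 1,3-dipolar cycloaddition of a sulfine (a thiocarbonyl oxide) to an alkyne.

I read the left side first. C9 carries two cyanomethyl arms and a double bond to S8. S8 bears the formal plus charge and O4 the formal minus charge. In the other molecule, C5 and C6 share a triple bond. C5 holds the hydroxymethyl group and C6 holds the methyl group.

Now the right side. C9-C5 is a new bond. O4-C6 is a new bond. C9-S8 drops to a single bond. C5-C6 is drawn double there.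

So two bonds form, and I have a saddle point to place. How high does it stand? What do I mean by the barrier, when several kinds of energy describe one and the same saddle point? How far apart do those kinds lie?

I pin down my reference. The setting, unless another is named: electronic energy, ωB97M-V/def2-TZVP//B3LYP-D3(BJ)/def2-SVP, the gas phase, with a barrier measured from the separated molecules.

I start with the bare electronic energy: the step has a barrier that comes to 18.0 kcal/mol above the separated molecules, in electronic energy at ωB97M-V/def2-TZVP//B3LYP-D3(BJ)/def2-SVP in the gas phase. Zero-point energy comes next, and the step carries a barrier that comes to 19.5 kcal/mol above the separated molecules, in electronic energy with zero-point energy at ωB97M-V/def2-TZVP//B3LYP-D3(BJ)/def2-SVP in the gas phase.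

Enthalpy is my next stop. The enthalpy of activation is the difference in enthalpy between the transition state and the separated molecules: electronic energy plus zero-point energy plus the thermal energy of motion and the pressure-volume term. Here I land on a barrier that comes to 18.5 kcal/mol above the separated molecules, in enthalpy at ωB97M-V/def2-TZVP//B3LYP-D3(BJ)/def2-SVP in the gas phase. Staying with enthalpy, the barrier, counted from the separated molecules, moves by 0.5 kcal/mol when enthalpy takes the place of electronic energy at B3LYP-D3(BJ)/def2-SVP in the gas phase: the two values count as about the same.

Now free energy. The harmonic treatment comes first, and it gives a barrier that comes to 34.9 kcal/mol above the separated molecules, in free energy (harmonic, 1 atm) at ωB97M-V/def2-TZVP//B3LYP-D3(BJ)/def2-SVP in the gas phase. I switch to low modes after Grimme and reach a barrier that comes to 34.5 kcal/mol above the separated molecules, in free energy (low modes after Grimme, 1 atm) at ωB97M-V/def2-TZVP//B3LYP-D3(BJ)/def2-SVP in the gas phase.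

The standard state is my last switch. The harmonic treatment then gives a barrier that comes to 33.0 kcal/mol above the separated molecules, in free energy (harmonic, 1 M) at ωB97M-V/def2-TZVP//B3LYP-D3(BJ)/def2-SVP in the gas phase. The Grimme treatment gives a barrier that comes to 32.6 kcal/mol above the separated molecules, in free energy (low modes after Grimme, 1 M) at ωB97M-V/def2-TZVP//B3LYP-D3(BJ)/def2-SVP in the gas phase.

Now to where the step leads. The step has a -48.4 kcal/mol reaction energy between the minima at the two ends of the path, in electronic energy at B3LYP-D3(BJ)/def2-SVP in the gas phase. The path has a -43.4 kcal/mol reaction energy between the minima at the two ends of the path, in electronic energy at ωB97M-V/def2-TZVP//B3LYP-D3(BJ)/def2-SVP in the gas phase.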